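`COC(=O)O[C:1]1=[CH:9][CH2:8]N(C)[CH2:3]1>>COC(=O)O[c:1]1[cH:9][cH:8]n(C)[cH:3]1.[H][H]`

`CN1[CH2:8][CH:9]=[CH:1][CH2:3]1>>Cn1[cH:8][cH:9][cH:1][cH:3]1.[H][H]`

The two reactions shown share their class: either one, taken from left to right as drawn, is a loss of dihydrogen from a five-membered ring (a 1,4-elimination across the ring).

One group separates the two structures: the methoxycarbonyloxy member carries a methoxycarbonyloxy group on C1, joined through an oxygen atom, and the hydrogen member carries a hydrogen atom there. On the left-hand side of each reaction stands one molecule, a five-membered ring with one nitrogen atom, in which C8 and C3 are the two ring carbons bonded to nitrogen; each bears two hydrogens, H8 on C8 and H3 on C3 being the ones that leave. On the right-hand side stand two molecules: the five-membered ring, now with one hydrogen on each of C8 and C3, and dihydrogen. For both reactions alike, the right-hand side has the new bond H8-H3, and C8-H8 and C3-H3 are lost. Within the ring, C9-C1, drawn double on the left-hand side, drops to a single bond, and C8-C9 and C1-C3 gain double-bond character. The changed group stands on C1 on both sides of its reaction. C1 is next to C3, the carbon of C3-H3; C8, the carbon of C8-H8, lies one atom further off, beyond C9.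

A reaction energy is, for both members, the difference between the separate, relaxed molecules of the two sides, left-hand side subtracted from right-hand side; what is compared throughout is the reaction energy at B3LYP-D3(BJ)/def2-SVP in the gas phase; neither kind of energy has structures of its own: structures and harmonic frequencies are those of B3LYP-D3(BJ)/def2-SVP; lower means more negative or less positive, and a lower member is named only where the two differ by more than 1.0 kcal/mol; the zero-point-corrected energy of a molecule is its electronic energy together with what its harmonic vibrations hold at absolute zero.

In electronic energy the reaction energy of the methoxycarbonyloxy member is 6.2 kcal/mol and that of the hydrogen member 3.6 kcal/mol; the difference comes to 2.6 kcal/mol, and the lower value belongs to the hydrogen member.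

The reaction energies in the zero-point-corrected energy are -1.5 kcal/mol (the methoxycarbonyloxy member) and -4.0 kcal/mol (the hydrogen member); the difference comes to 2.5 kcal/mol, and the lower value belongs to the hydrogen member.

Run the hydrogen member's reaction forwards and the methoxycarbonyloxy member's backwards, on paper: the energy of that exchange is the hydrogen member's reaction energy less the methoxycarbonyloxy member's.

Between electronic energy and the zero-point-corrected energy the shifts in reaction energy are -7.7 kcal/mol for the methoxycarbonyloxy member, -7.6 kcal/mol for the hydrogen member; the difference reads -2.6 kcal/mol in electronic energy and -2.5 kcal/mol in the zero-point-corrected energy and so changes by 0.1 kcal/mol.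

For this class the count runs over 213 pairs, which draw on 178 reactions: the median shift of a reaction energy is 7.7 kcal/mol in size, the median change of a difference 0.1 kcal/mol; eight in ten differences change by 0.1 kcal/mol or less; of 88 pairs with a lower member in electronic energy, that member is still the lower in the zero-point-corrected energy in 80, the other one in none, and the call is too close in 8; that count includes this pair.

If a further pair from the class is to be judged, no correction is applied: the difference in electronic energy is taken over in the zero-point-corrected energy, and eight times out of ten that misses by 0.1 kcal/mol or less; of the 88 ranked pairs the ranking survives in 80; single reaction energies are shifted at least twice as much, 7.7 kcal/mol against 0.1 kcal/mol in the median; agreement between the two settings is counted; the accuracy of the harmonic treatment is a separate matter.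

Carried over unchanged, this pair's difference would be off by 0.1 kcal/mol, within the 0.1 kcal/mol allowed; and the hydrogen member keeps the lower reaction energy from electronic energy to the zero-point-corrected energy.

How often such an estimate holds was counted on some computed cases of the class; for further cases it may hold less often.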